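How far along its path does the saddle point of this step lie, and where does that stand among steps of its kind?

Begin with what the drawing carries at its reacting atoms, here `c1cc([C:1](COC/[CH:6]=[CH:5]/[CH:7]=[CH2:8])=[CH2:9])ccn1>>c1cc([C@:1]23COC[C@@H:6]2[CH:5]=[CH:7][CH2:8][CH2:9]3)ccn1`: C1 bears a pyridine ring, joined through the ring carbon opposite the nitrogen, and C6 bears a methylene group of a tether.

As drawn, from left to right, this step is an intramolecular Diels-Alder reaction.

Now read the reactant on the left, atom by atom. It is an uncharged molecule whose one ring is the pyridine. C1 is an alkene carbon, double-bonded to C9, and C9 is a bare methylene end with two hydrogens and no substituent. A further bond from C1 goes to a methylene group, that group to an oxygen, the oxygen to a second methylene group, and this one to C6. A tether of three atoms therefore links the two reacting parts of the molecule. From C6 runs the diene: C6 is double-bonded to C5, C5 is singly bonded to C7, and C7 is double-bonded to C8. C5 and C7 each carry one hydrogen, C6 carries one hydrogen beside the tether, and C8 is a bare methylene end like C9.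

Next, the bonds. Two bonds form in this step: C8-C9 joins the two methylene ends, and C6-C1 joins the two tethered carbons. None breaks. C5-C6 drops to a single bond, C8-C7 drops to a single bond and C9-C1 drops to a single bond, while C7-C5 rises to a double bond. No bond of the pyridine ring is touched.

The product on the right has two new rings that share one bond: a six-membered ring of carbon atoms with one double bond, and a five-membered ring that holds the oxygen. The shared bond is C6-C1. C1 now bears four carbon neighbours and no hydrogen: the pyridine ring, the tether's methylene group, C9 and C6. C6 keeps its hydrogen, and both atoms are drawn as stereocentres.

The question for the path, then: how far have C8-C9 and C6-C1 come at its highest point?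

Energies are electronic, at B3LYP-D3(BJ)/def2-SVP in the gas phase, counted from the minimum at the reactant end of the path; how far a bond has come means the share made of its change in Wiberg bond order between the path's two ends. 16.1 kcal/mol is the barrier, -27.7 kcal/mol the reaction energy. At the saddle point C8-C9 measures 2.21 Å (bond order 0.41) and C6-C1 measures 2.32 Å (bond order 0.26). 34%: so far, on the mean, the two forming bonds have come at the saddle point; over 166 steps of the class, computed alike, the median is 35%, and the middle eight tenths run from 33% to 38%: this step lies at the lower edge of that span, within a point of its end. Halved at the median of their reaction energies, -36.3 kcal/mol, these steps show a median of 34% at the saddle points of the more downhill half and of 37% in the other half: in this class the bonds have come less far at the saddle points of the more downhill steps; this step is of the less downhill half. Three classes, computed alike and ordered by their median reaction energies, each with that median and, behind it, the median of how far the bonds have come at its saddle points: this step's own class, 166 steps: -36.3 kcal/mol, 35%; 142 steps of the kind a loss of carbon dioxide from a beta-lactone ([2+2] cycloreversion to an alkene): -14.7 kcal/mol, 59%; 34 steps of the kind a [2+2] cycloreversion of a beta-lactam to an alkene and an isocyanate: +13.8 kcal/mol, 66%. In this step's class the bonds have come within 3 points of the class's median in eight of ten or more of the steps: so much to allow for on a next step of the class; less far the more downhill that next step is.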